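A forecaster's first thought on seeing the structures would go to a three-atom chain of carbon, nitrogen and oxygen in one molecule and a carbon-carbon double bond in the other. The reaction as drawn is `c1ccc([N+:8](=[CH2:3])[O-:2])cc1.CC(=O)N[CH:6]=[CH2:4]>>CC(=O)N[C@H:6]1[CH2:3][N:8](c2ccccc2)[O:2][CH2:4]1`. As drawn, from left to right, this step is a 1,3-dipolar cycloaddition of a nitrone to an alkene. Partner A is `[CH2:3]=[N+:8]([O-:2])c1ccccc1`, which bears O2, C3 and N8, and partner B is `[CH2:4]=[CH:6]NC(C)=O`, which bears C4 and C6.

In partner A, C3 is a methylene end joined to N8 by a drawn double bond. N8 carries the phenyl ring and O2, with a formal plus charge on N8 and a formal minus charge on O2. In partner B, C4 is the terminal methylene and C6 is the carbon that bears the acetamido nitrogen. Two bonds form, C3-C6 and O2-C4, and a ring of five atoms closes, running C6, C3, N8, O2, C4. C3-N8 drops to a single bond, and C6-C4 drops to a single bond as well. The product is neutral, with the phenyl ring on N8 and the acetamido group on C6.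

The forecaster reasoned that the acetamido nitrogen would push electron density toward C4. That should make C4 the nucleophilic end of the double bond and leave C6 relatively electron-poor. In partner A the forecaster expected C3 to be the electrophilic end and O2 the nucleophilic one. The forecaster judged the pairing of C3 with C6 and of O2 with C4 to be electronically mismatched. The forecaster inferred that the favourable donor-acceptor interaction would be weak. The forecaster concluded that this mismatch would raise the barrier. It reasoned that counting from the complex of the two partners would add the association lost on the way to the saddle point. The new carbon-carbon bond to the substituted C6 was expected to be a little longer at the saddle point than the new oxygen-carbon bond to the terminal C4. The transition state was expected to lie centrally along the path.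

Now the calculation. The path runs in one stage. The path passes through an exo transition state, where the reacting atoms form a ring of five atoms. This saddle point carries a single imaginary frequency of 419i cm-1. Of the stretching of the two forming bonds in the imaginary mode, C3-C6 makes up 58%.

The first distance to examine belongs to the new carbon-carbon bond, and the optimised structure has a C3-C6 distance of 2.15 Å at the transition state. The forecast of 2.28 Å for C3-C6 turned out 0.13 Å too long, which counts as a hit. The new oxygen-carbon bond comes next, with an O2-C4 distance of 2.10 Å. The forecast of 2.08 Å for O2-C4 turned out 0.02 Å too short, which counts as a hit. For comparison, the ring in the product has a C3-C6 distance of 1.54 Å at the product end of the path and an O2-C4 distance of 1.42 Å.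

Distances alone leave open how much bonding exists at the saddle point. The bond orders are of Wiberg's kind, in the IAO basis and the charges are IAO charges, at B3LYP-D3(BJ)/def2-SVP. The two new bonds show a bond order of 0.40 for C3-C6 at the transition state and a bond order of 0.37 for O2-C4. The bonds within the partners register a bond order of 1.32 for C3-N8, a bond order of 1.47 for C6-C4 and a bond order of 1.20 for N8-O2.

How far have the new bonds come? C3-C6 has made 41% of its change in bond order, and O2-C4 has made 38% of its change in bond order. At the transition state, C3-C6 and O2-C4 are about equally far along, and the structure has a synchronicity of 0.96 at the transition state. On average the two forming bonds stand at 40% of their change in bond order at the transition state. The blind forecast that the transition state would be central does not hold: this is an early transition state.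

The remaining question is the energy of the climb. What follows is electronic energy with zero-point energy at ωB97M-V/def2-TZVP on geometries from B3LYP-D3(BJ)/def2-SVP in the gas phase, with each barrier counted from the complex of the two partners, wherever nothing else is named. Between the frontier orbitals of the two partners, the gap from the HOMO of partner A to the LUMO of partner B at B3LYP-D3(BJ)/def2-SVP, 5.9 eV, is larger than the gap from the HOMO of partner B to the LUMO of partner A at B3LYP-D3(BJ)/def2-SVP, 4.7 eV. Reaching the geometry of the saddle point deforms both molecules, and the electronic distortion energy of partner B at B3LYP-D3(BJ)/def2-SVP in the gas phase, 9.9 kcal/mol, is smaller than that of partner A, 12.9 kcal/mol. Against this cost stands an electronic interaction energy of -16.4 kcal/mol between the two distorted partners at the transition state at B3LYP-D3(BJ)/def2-SVP in the gas phase. The calculation also arrives at a barrier that comes to 6.5 kcal/mol in electronic energy above the separated molecules at B3LYP-D3(BJ)/def2-SVP in the gas phase. The step as a whole comes with a -25.0 kcal/mol reaction energy in electronic energy with zero-point energy between the minima at the two ends of the path at ωB97M-V/def2-TZVP//B3LYP-D3(BJ)/def2-SVP in the gas phase. The climb from the starting complex comes out as a barrier that comes to 19.0 kcal/mol in electronic energy with zero-point energy above the complex of the two partners at ωB97M-V/def2-TZVP//B3LYP-D3(BJ)/def2-SVP in the gas phase. The blind forecast of 17.5 kcal/mol for the barrier in electronic energy with zero-point energy above the complex of the two partners at ωB97M-V/def2-TZVP//B3LYP-D3(BJ)/def2-SVP in the gas phase turned out 1.5 kcal/mol too low, which counts as a hit.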